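`Clc1cccc([N:8]=[N+:7]=[N-:4])c1.FC(F)(F)OC[C:1]#[CH:9]`

A chlorophenyl ring sits on N8 of the azide `[N-:4]=[N+:7]=[N:8]c1cccc(Cl)c1`, N4 is its terminal nitrogen, and N7 stands between the two. The alkyne `[CH:9]#[C:1]COC(F)(F)F` has a hydrogen on C9 and a methylene on C1, and that methylene carries the trifluoromethoxy group. In the second alkyne, `C#CCC(F)(F)F`, the same methylene carries the trifluoromethyl group, and the azide is the same in both reactions. The reaction as drawn is `Clc1cccc([N:8]=[N+:7]=[N-:4])c1.FC(F)(F)OC[C:1]#[CH:9]>>FC(F)(F)OC[c:1]1[n:4][n:7][n:8](-c2cccc(Cl)c2)[cH:9]1`: N8-C9 forms, N4-C1 forms, and the ring closes. The two members differ in one thing: an oxygen between the methylene and the fluorinated carbon, present in the trifluoromethoxy member and absent from the trifluoromethyl member. The varied group stands on no atom that gains a bond and next to none: C1 gains a bond, the methylene stands next to C1, and the group stands on the methylene.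

What does this change do to the barrier? How long is the new bond at C1 in each member? How do the two new bonds compare within each member, and where does the step end?

What follows is electronic energy at ωB97M-V/def2-TZVP on geometries from B3LYP-D3(BJ)/def2-SVP in the gas phase, with each barrier counted from the separated molecules, wherever nothing else is named. For the barrier, going from the trifluoromethoxy member to the trifluoromethyl member raises the barrier in electronic energy above the separated molecules at ωB97M-V/def2-TZVP//B3LYP-D3(BJ)/def2-SVP in the gas phase by 1.4 kcal/mol, from 18.0 kcal/mol to 19.4 kcal/mol.

Now the transition states. By bond order is meant the Wiberg bond order in the IAO basis, by charge the IAO charge, at B3LYP-D3(BJ)/def2-SVP. The carbon that carries the methylene is the place to look at, and the optimised structures have N4-C1 measuring 2.18 Å at the transition state of the trifluoromethoxy member and N4-C1 measuring 2.15 Å at the transition state of the trifluoromethyl member. Next, the two new bonds within each member: N8-C9 at the transition state of the trifluoromethoxy member, 2.19 Å, and N4-C1, 2.18 Å, are about the same, and N4-C1 at the transition state of the trifluoromethyl member, 2.15 Å, is shorter than N8-C9, 2.21 Å. As for their progress, at the transition state of the trifluoromethoxy member, N8-C9 and N4-C1 are about equally far along, and N4-C1 and N8-C9 are about equally far along at the transition state of the trifluoromethyl member. Along the path as a whole, the transition state is early in both members.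

What of the other new bond and the charges on the reacting atoms? The two members are about the same in the N8-C9 distance, the charge on N8, the charge on N4, the charge on C9 and the charge on C1, all at the transition state.

Where does the step end? The reaction energy in electronic energy between the separate, relaxed molecules of the two sides at ωB97M-V/def2-TZVP//B3LYP-D3(BJ)/def2-SVP in the gas phase for the trifluoromethoxy member, -73.7 kcal/mol, and that for the trifluoromethyl member, -73.3 kcal/mol, are about the same.

A second pair of barriers closes the comparison: the barrier in electronic energy above the separated molecules at B3LYP-D3(BJ)/def2-SVP in the gas phase for the trifluoromethoxy member, 12.3 kcal/mol, is lower than that for the trifluoromethyl member, 13.6 kcal/mol.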